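Reading this the way I read any reaction plan, I begin with what hangs on each reacting atom. In the nitrone `C/[N+:9]([O-:7])=[CH:8]/c1ccccc1F`, C8 carries one hydrogen and an ortho-fluorophenyl ring, and it is double-bonded to N9. N9 carries a methyl group and O7, and the drawing puts a formal plus on N9 and a formal minus on O7. The alkyne `c1coc([C:4]#[CH:1])n1` has two different ends: C4 carries an oxazole ring, joined through the ring carbon that lies between the ring oxygen and the ring nitrogen, and C1 carries a hydrogen. Joining the two gives `C[N:9]1[O:7][CH:1]=[C:4](c2ncco2)[C@@H:8]1c1ccccc1F`.

The step drawn here, read from left to right, is a 1,3-dipolar cycloaddition of a nitrone to an alkyne.

Comparing the two sides of the drawing, two bonds form: C8-C4 and O7-C1. C8-N9 drops to a single bond, and the triple bond C4-C1 ends as a double bond. The product holds a new five-membered ring with the methyl-bearing nitrogen next to the oxygen, and the formal charges of the nitrone are gone from the drawing. The fluorophenyl ring and the oxazole ring now stand on neighbouring ring carbons, C8 and C4.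

Now to the calculation. Unless something else is named, an energy here is an electronic energy at B3LYP-D3(BJ)/def2-SVP in the gas phase and a barrier is counted from the complex of the two partners. Bond orders are Wiberg bond orders in the IAO basis and charges are IAO charges. The path runs in one stage. The atoms to watch are C8 and C4 on one side of the new ring, and O7 and C1 on the other. Once 1% of the stretch of the path in which the bonds change lies behind, the electronic energy at B3LYP-D3(BJ)/def2-SVP in the gas phase has come to 7.9 kcal/mol above the complex of the two partners; C8-C4 measures 2.73 Å (bond order 0.04), O7-C1 measures 2.37 Å (0.09).

Where does the transition state lie? The transition state lies at 41% of the stretch of the path in which the bonds change. And how high does it stand? The calculation gives a barrier of 18.0 kcal/mol at B3LYP-D3(BJ)/def2-SVP in the gas phase, in electronic energy, above the complex of the two partners. Beside that stands a barrier of 19.5 kcal/mol at ωB97M-V/def2-TZVP//B3LYP-D3(BJ)/def2-SVP in the gas phase, in electronic energy, above the complex of the two partners. Is this transition state early or late? Early or late is judged here by the bond orders: on average the two forming bonds have come 33% of their way at the transition state (early under 40%, late over 60%), which makes it early; the place on the way, in per cent of the stretch, is a second measure.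

Back on the path, C8-C4 and O7-C1 are again the bonds to read. Once 50% of the stretch of the path in which the bonds change lies behind, the electronic energy at B3LYP-D3(BJ)/def2-SVP in the gas phase has come to 16.5 kcal/mol above the complex of the two partners; C8-C4 measures 2.20 Å (bond order 0.38), O7-C1 measures 1.80 Å (0.58). At 50% of that stretch the path is not yet at its end: the energy there lies 55.6 kcal/mol above the minimum at the product end of the path. The step as a whole comes to a reaction energy of -39.1 kcal/mol at B3LYP-D3(BJ)/def2-SVP in the gas phase, in electronic energy, between the minima at the two ends of the path.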